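Student: What happens in this step, `[c:3]1c(C)c(ccc1N(C(=O)C(NC1CC(NC(C1)(C)C)(C)C)=O)C[CH:9]=[CH2:2])Cl>>c1cc2N(C(=O)C(NC3CC(C)(NC(C)(C3)C)C)=O)C[CH:9][CH2:2][c:3]2c(C)c1Cl`?

Tutor: Begin with the groups around the reacting atoms. C3 is the ring carbon drawn with the unpaired electron. It stands between the ring carbon bearing the methyl group and the ring carbon bearing the nitrogen. That nitrogen also holds two things: a chain of two adjacent carbonyl groups, ending in an amide to a tetramethylpiperidine ring, and the allyl group. The methylene of the allyl group is joined to C9, and C9 is double-bonded to the terminal carbon C2. What happens here is an attack of an aryl radical on an allyl group that makes a six-membered ring.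

In the drawn product, C2-C3 is a new bond, C2-C9 becomes single, and the unpaired electron stands on C9. Two questions are open. How far apart are C2 and C3 in the transition state, and how much has C2-C9 stretched there? The transition state shows C2-C3 at 2.30 Å at the saddle point and a C2-C9 distance of 1.35 Å in the transition structure. For comparison, the calculation finds C2-C9 at 1.32 Å at the reactant end of the path and a C2-C9 distance of 1.48 Å at the path's product end. C2 and C3 are joined in the product, with a C2-C3 length of 1.51 Å at the product end of the path.

How large is the barrier, and where does the step finish? A neural network potential named OrbMol v2 produced both energies and geometries. For the energies, counting starts at the path's first minimum, in gas-phase electronic energy. The step has a barrier of 6.5 kcal/mol. Its balance is a -36.6 kcal/mol reaction energy from start to end of the path. The barrier belongs to one starting conformer. The potential mimics ωB97M-V in def2-TZVPD.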